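Which bonds have to be made and broken in the step `C[c:9]1[cH:8][cH:4]c(=O)o[cH:2]1.c1csc([C:6]#[CH:5])c1>>C[C:9]1=[CH:8][C@@H:4]2C(=O)O[C@H:2]1[CH:5]=[C:6]2c1cccs1`, and how high is its barrier?

The step drawn here, read from left to right, is a Diels-Alder reaction of a 2-pyrone with an alkyne.

C4-C6 and C2-C5 have to be made, and no bond has to break: two new bonds form, both between the two reactants. The remaining changes are changes of bond order. The pyrone `C[c:9]1[cH:8][cH:4]c(=O)o[cH:2]1` is a six-membered ring of five carbons and one oxygen. Read around the ring, it runs C2, C9, C8, C4, an unlabelled carbonyl carbon, and the ring oxygen, which closes back to C2. C2, C8 and C4 each carry one hydrogen, and C9 carries a methyl group. As drawn, C9-C2 and C4-C8 are double bonds and C8-C9 is a single bond. The ends of this diene unit are C2, which bears the ring oxygen, and C4, which bears the carbonyl carbon. The alkyne `[CH:5]#[C:6]c1cccs1` has a triple bond C6-C5. C5 carries a hydrogen, and C6 carries a thiophene ring, joined through a ring carbon next to the sulfur. C4 thus bonds to the alkyne carbon with the thiophene ring, and C2 to the alkyne carbon with the hydrogen. In the step, C9-C2 and C4-C8 each drop to a single bond, C8-C9 rises to a double bond, and C6-C5 is a double bond in the product. The product `C[C:9]1=[CH:8][C@@H:4]2C(=O)O[C@H:2]1[CH:5]=[C:6]2c1cccs1` has a new six-membered carbon ring, C2, C9, C8, C4, C6, C5, and the ester link of carbonyl carbon and oxygen spans C2 and C4. C4 now bears a hydrogen, the carbonyl carbon, C8 and C6; C2 bears a hydrogen, the ring oxygen, C9 and C5.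

Gas phase, electronic energies, barriers from the separated molecules; the geometries come from B3LYP-D3(BJ)/def2-SVP. This step's barrier reads 25.6 kcal/mol at B3LYP/def2-SVP and 16.1 kcal/mol at B3LYP-D3(BJ)/def2-SVP, a move by -9.5 kcal/mol. Over 77 steps of the class, computed alike, that change has a median of -10.0 kcal/mol; its middle eight tenths run from -11.0 kcal/mol to -8.9 kcal/mol: this step lies inside that span. In eight of ten or more of these steps the class's median, added to the barrier at B3LYP/def2-SVP, gave the barrier at B3LYP-D3(BJ)/def2-SVP to within 1.1 kcal/mol: on a next step of the class computed alike allow for that much. For this step the sum is 15.6 kcal/mol and the barrier at B3LYP-D3(BJ)/def2-SVP 16.1 kcal/mol: 0.5 kcal/mol apart, within the allowance; without the median added the miss is 9.5 kcal/mol; this step is itself among the 77 steps counted. This step's barrier is better taken from ωB97M-V/def2-TZVP, which on the same geometries gives 24.9 kcal/mol.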